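`C[Si](C)(C)C[C@H:6]1[CH:7]=[CH:5][CH2:4][C:3](=O)[O:9]1`

A: Two bonds have to break: C4-C3 and C6-O9. The reactant `C[Si](C)(C)C[C@H:6]1[CH:7]=[CH:5][CH2:4][C:3](=O)[O:9]1` holds a six-membered ring, and these two cuts open it at two places.

B: Does a bond form between atoms that were apart?

A: Going by the drawing, none does. The remaining changes lie in bond order. C4-C5 rises to a double bond. C7-C6 rises to a double bond. O9-C3 rises to a double bond. C5-C7 drops to a single bond.

B: Where do the pieces end up?

A: The trimethylsilylmethyl group stands on C6 and stays there, on the diene `C=C/C=C\C[Si](C)(C)C`. C3 keeps its carbonyl oxygen and takes O9 along, which gives `O=C=O`.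

B: So what do we call the step?

A: The step drawn here, read from left to right, is a retro-hetero-Diels-Alder loss of carbon dioxide from a 3,6-dihydro-2-pyranone to a diene.

B: Where was its saddle point located, and how high is it?

A: The saddle point and the minima on both sides were optimised at B3LYP-D3(BJ)/def2-SVP in the gas phase. What follows is electronic energy at B3LYP-D3(BJ)/def2-SVP in the gas phase wherever nothing else is named, with each barrier counted from the reactant at its lowest located minimum. Passing the saddle point costs a barrier in electronic energy above the reactant at its lowest located minimum at B3LYP-D3(BJ)/def2-SVP in the gas phase that comes to 39.3 kcal/mol.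

B: What is open is how far that number depends on the level. What do the other levels make of this saddle point?

A: First comes a barrier in electronic energy above the reactant at its lowest located minimum at B3LYP/def2-SVP//B3LYP-D3(BJ)/def2-SVP in the gas phase that comes to 41.7 kcal/mol.

B: The next level?

A: Next stands a barrier in electronic energy above the reactant at its lowest located minimum at PBE0-D3(BJ)/def2-TZVP//B3LYP-D3(BJ)/def2-SVP in the gas phase that comes to 42.7 kcal/mol.

B: And the remaining one?

A: There the calculation arrives at a barrier in electronic energy above the reactant at its lowest located minimum at ωB97X-D/6-311+G(d,p)//B3LYP-D3(BJ)/def2-SVP in the gas phase that comes to 43.3 kcal/mol.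

B: Now the two sides of the equation. What separates the reactant from the diene and carbon dioxide, level by level?

A: We start from a reaction energy in electronic energy between the separate, relaxed molecules of the two sides at B3LYP-D3(BJ)/def2-SVP in the gas phase that comes to 2.8 kcal/mol. Then comes a reaction energy in electronic energy between the separate, relaxed molecules of the two sides at B3LYP/def2-SVP//B3LYP-D3(BJ)/def2-SVP in the gas phase that comes to -2.2 kcal/mol. The third entry is a reaction energy in electronic energy between the separate, relaxed molecules of the two sides at PBE0-D3(BJ)/def2-TZVP//B3LYP-D3(BJ)/def2-SVP in the gas phase that comes to 3.8 kcal/mol. The fourth is a reaction energy in electronic energy between the separate, relaxed molecules of the two sides at ωB97X-D/6-311+G(d,p)//B3LYP-D3(BJ)/def2-SVP in the gas phase that comes to 0.7 kcal/mol.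

B: Back to the saddle point. Measured against the level of the geometry, which way does each barrier shift, and by how much?

A: Going from B3LYP-D3(BJ)/def2-SVP to B3LYP/def2-SVP//B3LYP-D3(BJ)/def2-SVP, in electronic energy in the gas phase, raises the barrier, counted from the reactant at its lowest located minimum, by 2.4 kcal/mol. Next, going from B3LYP-D3(BJ)/def2-SVP to PBE0-D3(BJ)/def2-TZVP//B3LYP-D3(BJ)/def2-SVP, in electronic energy in the gas phase, raises the barrier, counted from the reactant at its lowest located minimum, by 3.4 kcal/mol. And finally, going from B3LYP-D3(BJ)/def2-SVP to ωB97X-D/6-311+G(d,p)//B3LYP-D3(BJ)/def2-SVP, in electronic energy in the gas phase, raises the barrier, counted from the reactant at its lowest located minimum, by 4.0 kcal/mol.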